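`COc1ccc([C:7]#[N+:2][O-:5])cc1.C[C:8]#[CH:6]`

The bonds I have to make are C7-C8 and O5-C6, and the step is `COc1ccc([C:7]#[N+:2][O-:5])cc1.C[C:8]#[CH:6]>>COc1ccc(-[c:7]2[n:2][o:5][cH:6][c:8]2C)cc1`. The step drawn here, read from left to right, is a 1,3-dipolar cycloaddition of a nitrile oxide to an alkyne. I read the drawing now. C7 carries the benzene ring with its methoxy group. C8 carries the methyl group, and C6 carries its hydrogen. N2 has a formal plus charge and O5 a formal minus charge. C7-N2 and C8-C6 are drawn as triple bonds. Both end up inside the new ring, which holds five atoms: C7, N2, O5, C6 and C8. Nothing is drawn as breaking.

Now my questions. One saddle point stands between these two ends. How high is it? Which number do I mean when I say "the barrier"? How far apart do the candidates lie? And where does the step land?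

I fix my reference now: unless the sentence names something else, read every energy as electronic energy at ωB97M-V/def2-TZVP on geometries from B3LYP-D3(BJ)/def2-SVP in the gas phase and every barrier as measured from the separated molecules. On that footing the saddle point carries a 16.7 kcal/mol barrier at ωB97M-V/def2-TZVP//B3LYP-D3(BJ)/def2-SVP in the gas phase, in electronic energy, above the separated molecules. That is my starting number. I keep every number apart from here on, and I go through the kinds of energy one at a time.

Next the calculation gives a 17.5 kcal/mol barrier at ωB97M-V/def2-TZVP//B3LYP-D3(BJ)/def2-SVP in the gas phase, in electronic energy with zero-point energy, above the separated molecules. Going from electronic energy to electronic energy with zero-point energy at B3LYP-D3(BJ)/def2-SVP in the gas phase moves the barrier, counted from the separated molecules, by 0.8 kcal/mol: the two values count as about the same.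

One stop on, I get a 17.0 kcal/mol barrier at ωB97M-V/def2-TZVP//B3LYP-D3(BJ)/def2-SVP in the gas phase, in enthalpy, above the separated molecules. Going from electronic energy to enthalpy at B3LYP-D3(BJ)/def2-SVP in the gas phase moves the barrier, counted from the separated molecules, by 0.3 kcal/mol: the two values count as about the same.

The saddle point then carries a 28.4 kcal/mol barrier at ωB97M-V/def2-TZVP//B3LYP-D3(BJ)/def2-SVP in the gas phase, in free energy (harmonic, 1 atm), above the separated molecules. Going from electronic energy to free energy (harmonic, 1 atm) at B3LYP-D3(BJ)/def2-SVP in the gas phase raises the barrier, counted from the separated molecules, by 11.7 kcal/mol.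

The soft vibrations need a decision. The treatment of low modes after Grimme gives each vibration an entropy between that of a harmonic oscillator and that of a free rotor, closer to the rotor the softer the vibration, and it leaves zero-point energy and enthalpy harmonic. With that treatment I write down a 29.1 kcal/mol barrier at ωB97M-V/def2-TZVP//B3LYP-D3(BJ)/def2-SVP in the gas phase, in free energy (low modes after Grimme, 1 atm), above the separated molecules. Going from electronic energy to free energy (low modes after Grimme, 1 atm) at B3LYP-D3(BJ)/def2-SVP in the gas phase raises the barrier, counted from the separated molecules, by 12.4 kcal/mol.

One switch remains. The harmonic treatment gives a 26.5 kcal/mol barrier at ωB97M-V/def2-TZVP//B3LYP-D3(BJ)/def2-SVP in the gas phase, in free energy (harmonic, 1 M), above the separated molecules. The treatment after Grimme gives a 27.2 kcal/mol barrier at ωB97M-V/def2-TZVP//B3LYP-D3(BJ)/def2-SVP in the gas phase, in free energy (low modes after Grimme, 1 M), above the separated molecules.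

That leaves the end of the path, with the ring closed. The step has a -76.3 kcal/mol reaction energy at ωB97M-V/def2-TZVP//B3LYP-D3(BJ)/def2-SVP in the gas phase, in electronic energy, between the minima at the two ends of the path. It also has a -71.9 kcal/mol reaction energy at B3LYP-D3(BJ)/def2-SVP in the gas phase, in electronic energy, between the minima at the two ends of the path.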